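Question: what does replacing the 4-fluorophenyl group of the aldehyde in `F/[CH:9]=[CH:6]/[CH:5]=[CH2:2].Fc1ccc(C[CH:1]=[O:4])cc1>>Fc1ccc(C[C@H:1]2[CH2:2][CH:5]=[CH:6][C@@H:9](F)[O:4]2)cc1` by the dimethylcarbamoyl group, as in `F/[CH:9]=[CH:6]/[CH:5]=[CH2:2].CN(C)C(=O)C[CH:1]=[O:4]>>CN(C)C(=O)C[C@@H:1]1[CH2:2][CH:5]=[CH:6][C@H:9](F)[O:4]1`, do to this ring closure?

Two bonds have to be made in both reactions: C2-C1, between the methylene end of the diene and the carbonyl carbon, and C9-O4, between the fluorine-bearing end of the diene and the carbonyl oxygen. C1-O4 drops to a single bond, C2-C5 and C6-C9 drop to single bonds too, and C5-C6 rises to a double bond. The ring of the product holds six atoms: O4, C1, C2, C5, C6 and C9. The varied group stands on none of them. It sits on the methylene carbon bound to C1, next to an atom that gains a bond. How high is the barrier with each group, what happens at the transition state, and where does each reaction end?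

For the energies, the level is ωB97M-V/def2-TZVP//B3LYP-D3(BJ)/def2-SVP in the gas phase, the energies are given in electronic energy and a barrier is counted from the separated molecules, unless something else is named. The calculation arrives at a 20.4 kcal/mol barrier in electronic energy above the separated molecules at ωB97M-V/def2-TZVP//B3LYP-D3(BJ)/def2-SVP in the gas phase for the 4-fluorophenyl member. For the other group it finds a 19.4 kcal/mol barrier in electronic energy above the separated molecules at ωB97M-V/def2-TZVP//B3LYP-D3(BJ)/def2-SVP in the gas phase for the dimethylcarbamoyl member. Set side by side, the barrier in electronic energy above the separated molecules at ωB97M-V/def2-TZVP//B3LYP-D3(BJ)/def2-SVP in the gas phase of the 4-fluorophenyl member lies 1.1 kcal/mol above that of the dimethylcarbamoyl member.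

Now the transition states. For what comes next, the charges are IAO charges and the bond orders are of Wiberg's kind, in the IAO basis, at B3LYP-D3(BJ)/def2-SVP. On the position along the path, the transition state is early in both members. The varied group stands next to C1. The bond to ask about next is C2-C1, and then its partner C9-O4. Which of the two has come further in each member? The answer is that at the transition state of the 4-fluorophenyl member, C2-C1 is further along than C9-O4, and at the transition state of the dimethylcarbamoyl member, C9-O4 is less advanced than C2-C1. What of the progress of each new bond and the charges on the four atoms that join up? The two members are about the same in the share of its change in bond order that C2-C1 has made, the share of its change in bond order that C9-O4 has made, the charge on C2, the charge on C9, the charge on C1 and the charge on O4, all at the transition state.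

Where does each reaction end? The reaction energy in electronic energy between the separate, relaxed molecules of the two sides at ωB97M-V/def2-TZVP//B3LYP-D3(BJ)/def2-SVP in the gas phase for the dimethylcarbamoyl member, -37.5 kcal/mol, is lower than that for the 4-fluorophenyl member, -35.3 kcal/mol. As a last look at the barriers, the barrier in electronic energy above the separated molecules at B3LYP-D3(BJ)/def2-SVP in the gas phase for the 4-fluorophenyl member, 13.9 kcal/mol, is higher than that for the dimethylcarbamoyl member, 12.6 kcal/mol.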